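Which groups sit on the reacting atoms? The chain of three nitrogens `COC(=O)[N-:5]/[N+:6](C)=[N:4]/C` carries a methyl group on N4, a methyl group on N6 and a methoxycarbonyl group on N5. N4 and N6 share a double bond, and N6 and N5 a single one. N6 bears the formal plus charge and N5 the formal minus charge. So the two ends of the chain differ: N4 has its methyl group, and N5 has a carbonyl carbon right beside it.

Are the two carbons of the other molecule alike? They are not. In the alkyne `COC[C:1]#[CH:2]`, C2 is the terminal carbon with its one hydrogen, and C1 carries a methoxymethyl group, whose methylene stands next to the triple bond.

Which end of the chain meets which carbon? The reaction as drawn settles that: `COC(=O)[N-:5]/[N+:6](C)=[N:4]/C.COC[C:1]#[CH:2]>>COC[C:1]1=[CH:2][N:4](C)[N:6](C)[N:5]1C(=O)OC`. N4 ends up on C2, and N5 ends up on C1. So the methyl-bearing end of the chain takes the hydrogen-bearing carbon, and the nitrogen with the methoxycarbonyl group takes the carbon with the methoxymethyl group.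

What happens to the bonds? Two bonds form in this one step: N4-C2 and N5-C1. N4-N6 drops to a single bond, and C2-C1 drops to a double bond. N6-N5 is drawn single on both sides. The formal charges are gone in the product `COC[C:1]1=[CH:2][N:4](C)[N:6](C)[N:5]1C(=O)OC`, where C1, C2, N4, N6 and N5 stand in one ring and every substituent stays on the atom that bore it. At the transition state the reacting atoms form a ring of five atoms.

How high is the barrier of this step?

No structure was relaxed in a solvent: each number there rests on single points at the gas-phase geometries and is set against the gas phase; energies are electronic, at B3LYP-D3(BJ)/def2-SVP, the barrier counted from the complex of the two partners; 0.5 kcal/mol or less counts as about the same. The calculation gives this step a barrier of 12.2 kcal/mol in the gas phase.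

In the conductor-like model acetonitrile raises the barrier by 1.4 kcal/mol and toluene raises it by 0.8 kcal/mol. In SMD acetonitrile raises the barrier by 1.2 kcal/mol and toluene raises it by 0.2 kcal/mol: the second counts as about the same as in the gas phase. The two continuum models part most for toluene: SMD gives a barrier 0.6 kcal/mol lower than the conductor-like model.

By charge is meant the IAO charge. The labelled atoms are N4, N6 and N5 of the nitrogen chain and C1 and C2 of the alkyne; N4-C2 and N5-C1 form at them, N4-N6 drops to a single bond and C2-C1 drops to a double bond. Signs aside, the labelled atoms bear 0.27 e less charge at the transition state than at the reactant end of the path. In every 100 steps computed alike whose labelled atoms bear over 0.10 e less charge, signs aside, at the transition state, acetonitrile in the conductor-like model lowers the barrier in 31, raises it in 34 and leaves it about the same in 35: this step belongs to the 34 with the higher barrier; in SMD acetonitrile raises this step's barrier.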